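Begin with the reactant end of the path, with the whole step written out for you: `N#CC[CH2:2][C:5]Cl>>N#CC/[CH:2]=[CH:5]\Cl`. Take the left side slowly. C5 carries the chlorine and has one other neighbour, C2, and it holds no hydrogen at all. C2 carries two hydrogens, and one of them will be called H2. Its remaining neighbour is a methylene group, and that group bears the cyano group. Now read the right side. The former H2 stands on C5, C5 keeps its chlorine, and C2 and C5 are drawn with a double bond between them. The cyano end looks the same on both sides. Hold the two drawings next to each other while you read on. The step drawn here, read from left to right, is a 1,2-shift of hydrogen in a singlet carbene.

Count what that drawing asks for. One bond forms, H2-C5, and one bond breaks, H2-C2. In the same step C2-C5 rises to a double bond. H2 is the atom that travels, from C2 to C5, and the two carbons stay joined on both sides of the arrow. Two things are open for you now: where the transition state lies on the way, and how high it stands. To walk the path, you need two conventions. The level is B3LYP-D3(BJ)/def2-SVP in the gas phase and the energies are given in electronic energy, unless something else is named; a barrier is counted from the minimum at the reactant end of the path. Bond orders are Wiberg bond orders in the IAO basis.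

Put your eye on H2 and on its two carbons, C2 and C5. 7% into the stretch of the path in which the bonds change, the electronic energy at B3LYP-D3(BJ)/def2-SVP in the gas phase stands at 2.0 kcal/mol above the minimum at the reactant end of the path; H2-C5 is 1.83 Å long (bond order 0.09), H2-C2 is 1.13 Å long (0.82). Where does the transition state lie? The transition state lies at 51% of the stretch of the path in which the bonds change. How high does it stand? The calculation gives a 10.5 kcal/mol barrier in electronic energy above the minimum at the reactant end of the path at B3LYP-D3(BJ)/def2-SVP in the gas phase. Right beside it comes a 10.4 kcal/mol barrier in electronic energy above the minimum at the reactant end of the path at ωB97M-V/def2-TZVP//B3LYP-D3(BJ)/def2-SVP in the gas phase. And how far have H2-C2 and H2-C5 come at that point? The two forming and breaking bonds have made 44% of their change in bond order at the transition state, on average: by that measure (under 40% early, over 60% late) it is central; where it lies on the way, in per cent of the stretch, is another measure. The path runs in one stage.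

Now cross to the other side of the barrier, and stay with the same atoms. Look at H2-C5 and H2-C2 once again. 93% into the stretch of the path in which the bonds change, the electronic energy at B3LYP-D3(BJ)/def2-SVP in the gas phase stands at 14.9 kcal/mol below the minimum at the reactant end of the path; H2-C5 is 1.14 Å long (bond order 0.86), H2-C2 is 1.70 Å long (0.07). At 93% of that stretch the path is not yet at its end: the energy there lies 46.0 kcal/mol above the minimum at the product end of the path. For the whole step, the calculation finds a reaction energy in electronic energy between the minima at the two ends of the path at B3LYP-D3(BJ)/def2-SVP in the gas phase that comes to -60.9 kcal/mol.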